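Pair for my notes: `CCC(=O)[C@H:1]1[CH2:8][C:5](C(F)(F)F)=[N:6]1>>CCC(=O)/[CH:1]=[N:6]/[C:5](C(F)(F)F)=[CH2:8]` and `COc1ccc([C@@H:1]2[CH2:8][C:5](C(F)(F)F)=[N:6]2)cc1>>COc1ccc(/[CH:1]=[N:6]/[C:5](C(F)(F)F)=[CH2:8])cc1`.

Taken from left to right as drawn, the one reaction is a four-electron ring opening of a 1-azetine and so is the other.

One thing changes between the two structures: the group on C1, a propanoyl group in the propanoyl member and a 4-methoxyphenyl group in the 4-methoxyphenyl member. Left-hand side of each reaction: a four-membered ring of C1, C8, C5 and N6, with C1 carrying that group and one hydrogen, C8 a methylene carbon, and C5 joined to N6 by the ring's one double bond. Right-hand side: an open chain running C8, C5, N6, C1, with C8 as a methylene end and C1 at the other end. In both members C1-C8 breaks, which opens the ring. C8-C5 rises to a double bond, N6-C1 rises to a double bond, and C5-N6 drops to a single bond. The changed group stands directly on C1 on both sides, so it is on an atom whose bonds change: on the left C1 is the ring carbon bonded to C8 and N6, on the right the chain-end carbon double-bonded to N6. In the propanoyl member the carbonyl carbon is the atom bonded to C1, with its oxygen and the ethyl part further off. In the 4-methoxyphenyl member a benzene ring carbon is bonded to C1, and the methoxy group stands further off, on the ring carbon opposite it.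

Both reaction energies are defined alike: the difference between the reactant and the product, each at its lowest located minimum, with the left-hand side subtracted; the four reaction energies are electronic energies, computed for the gas phase; structures are not part of the comparison: reactants and products are those optimised at B3LYP-D3(BJ)/def2-SVP for both levels; lower means further towards the negative; at 1.0 kcal/mol or less apart, two reaction energies are too close to call.

For the reaction energy at M06-2X/def2-TZVP the calculation returns -6.7 kcal/mol for the propanoyl member and -12.3 kcal/mol for the 4-methoxyphenyl member: a difference of 5.6 kcal/mol, and the 4-methoxyphenyl member lies lower.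

The propanoyl member's reaction energy at ωB97M-V/def2-TZVP amounts to -4.0 kcal/mol, the 4-methoxyphenyl member's to -9.2 kcal/mol; the 4-methoxyphenyl member's reaction energy is the lower of the two, by 5.2 kcal/mol.

Subtracting the propanoyl member's reaction energy from the 4-methoxyphenyl member's gives the energy of a formal exchange: the 4-methoxyphenyl member's reaction forwards, the propanoyl member's backwards.

The shifts from M06-2X/def2-TZVP to ωB97M-V/def2-TZVP are +2.7 kcal/mol (the propanoyl member) and +3.1 kcal/mol (the 4-methoxyphenyl member); the difference between the two changes by 0.4 kcal/mol, from -5.6 kcal/mol to -5.2 kcal/mol.

In this class, where 399 pairs of 336 reactions are counted, this change of level shifts a reaction energy by 2.1 kcal/mol and the difference within a pair by 0.2 kcal/mol, median sizes; in eight pairs out of ten the difference changes by at most 0.6 kcal/mol; for the 296 pairs that can be ranked at M06-2X/def2-TZVP, the ranking at ωB97M-V/def2-TZVP is the same in 273, reversed in none and too close to call in 23; this pair was itself counted.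

For one more pair from the class, take the difference as it stands at M06-2X/def2-TZVP and use that value at ωB97M-V/def2-TZVP: eight pairs out of ten stay within 0.6 kcal/mol; the lower member stays the lower in 273 of 296 pairs that can be ranked; the 0.2 kcal/mol of a difference compares with 2.1 kcal/mol for a reaction energy on its own: at least double; the accuracy of either level is not what these counts test.

Held against that rule, this pair's difference changes by 0.4 kcal/mol, within the rule's 0.6 kcal/mol; and the 4-methoxyphenyl member keeps the lower reaction energy from M06-2X/def2-TZVP to ωB97M-V/def2-TZVP.

How often such an estimate holds was counted on some computed cases of the class; for further cases it may hold less often.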